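Start with what is drawn. The reactant `CN(N)[NH:9]/[CH:3]=[C:8](\C)C#N` is an open chain in which N9 carries one hydrogen and sits between two neighbours: on one side the nitrogen that bears a methyl group and an amino group, on the other the alkene carbon C3. C3 holds a single hydrogen and is double-bonded to C8. C8 carries a methyl group and a cyano group. In the product `CN(N)[N@@H+:9]1[CH-:3][C@:8]1(C)C#N` the three labelled atoms make up a three-membered ring. The new bond N9-C8 forms, and the double bond C8-C3 drops to a single bond. As drawn, N9 keeps its hydrogen and takes a positive formal charge, while C3 keeps its hydrogen and takes a negative formal charge. The cyano group stays on C8, one atom away from the carbon that is drawn with the negative charge.

From these structures the forecaster reasoned that the negative charge on C3 would get next to no help from the cyano group. It reasoned that a small ring with separated charges and nothing around to stabilise them should cost a great deal of energy. The forecaster concluded that the barrier would be set by that cost, and that the transition state should look like the closed ring. It also pictured a single swing of N9 toward C8, and it expected no resting place along the way.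

Now follow the closure along its path, with two conventions stated beforehand. On energies, unless something else is named, an energy here is an electronic energy at B3LYP-D3(BJ)/def2-SVP in the gas phase, and a barrier is counted from the minimum at the reactant end of the path. On bonding, charges are IAO charges and bond orders are Wiberg bond orders in the IAO basis.

The thing to watch is the gap between N9 and C8, the only pair of atoms that has to come into bonding contact. The calculation finds that at 21% of the stretch of the path in which the bonds change the electronic energy at B3LYP-D3(BJ)/def2-SVP in the gas phase is 76.5 kcal/mol above the minimum at the reactant end of the path, with N9-C8 at 1.96 Å (bond order 0.25).

How high is the top of the path? The calculation gives an 85.2 kcal/mol barrier in electronic energy above the minimum at the reactant end of the path at B3LYP-D3(BJ)/def2-SVP in the gas phase. A single-point energy on the same geometries gives an 83.3 kcal/mol barrier in electronic energy above the minimum at the reactant end of the path at ωB97M-V/def2-TZVP//B3LYP-D3(BJ)/def2-SVP in the gas phase. On the height of the barrier: the blind forecast of 55.0 kcal/mol for the barrier in electronic energy above the minimum at the reactant end of the path at B3LYP-D3(BJ)/def2-SVP in the gas phase came out 30.2 kcal/mol too low.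

Where along the bond changes does that top stand? By the calculation, the transition state lies at 57% of the stretch of the path in which the bonds change. On the position of the transition state: the blind forecast that the transition state would be late does not hold: judged by how far the bond changes have come, the transition state is central.

Beyond the top, look again at the same pair of atoms near the product end, where the ring is almost in its final shape. There the calculation finds that at 95% of the stretch of the path in which the bonds change the electronic energy at B3LYP-D3(BJ)/def2-SVP in the gas phase is 77.1 kcal/mol above the minimum at the reactant end of the path, with N9-C8 at 1.59 Å (bond order 0.80).

What remains is the shape of the whole path from the open chain to the ring: the blind forecast that the path would run in one stage holds: the path runs in one stage.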